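`CO[C@@H:2]1[CH:3]=[C:4](C(F)(F)F)[O:5]1>>CO/[CH:2]=[CH:3]/[C:4](C(F)(F)F)=[O:5]`

`C[Si](C)(C)[C@H:2]1[CH:3]=[C:4](C(F)(F)F)[O:5]1>>C[Si](C)(C)/[CH:2]=[CH:3]/[C:4](C(F)(F)F)=[O:5]`

Read from left to right, both reactions drawn here are of one class: each is a four-electron ring opening of a 2H-oxete.

The methoxy member and the trimethylsilyl member share their ring and their reacting atoms. Each reactant is a four-membered ring of three carbons and one oxygen, with one carbon-carbon double bond in it. The atoms carry the same labels in both. C2 is the saturated ring carbon, bearing one hydrogen and the varied group, and it is bonded to the ring oxygen O5 and to C3. C3 carries a hydrogen and is double-bonded to C4, and C4 carries a trifluoromethyl group and closes the ring through O5. In both reactions O5-C2 breaks, and no bond forms between atoms that were apart in the reactant. C4-C3 drops to a single bond, C3-C2 rises to a double bond, and O5-C4 rises to a double bond. The one group that is changed stands on C2, an atom that loses a bond: a methoxy group, attached through its oxygen, in the methoxy member, and a trimethylsilyl group, attached through its silicon, in the trimethylsilyl member. Each product is an open-chain trifluoromethyl ketone with O5 as its carbonyl oxygen, and the varied group stands on C2, drawn trans to C4 across the C3-C2 double bond.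

Electronic energy and the level B3LYP-D3(BJ)/def2-SVP hold for every barrier here; for either member a barrier is the height above the reactant at its lowest located minimum; the energies in both media rest on the geometries optimised in the gas phase; which barrier is the lower is said only for gaps over 1.0 kcal/mol. In the gas phase the calculation gives 8.6 kcal/mol for the methoxy member and 25.5 kcal/mol for the trimethylsilyl member; between the two lies a gap of 16.9 kcal/mol, the methoxy member being the lower. In a conductor-like polarizable continuum model of toluene the barrier is 7.1 kcal/mol for the methoxy member and 24.7 kcal/mol for the trimethylsilyl member; between the two lies a gap of 17.6 kcal/mol, the methoxy member being the lower. With the change of medium the methoxy member's barrier moves by -1.5 kcal/mol and the trimethylsilyl member's by -0.8 kcal/mol: the gap (the trimethylsilyl member's barrier less the methoxy member's) goes from +16.9 kcal/mol to +17.6 kcal/mol and so moves by 0.7 kcal/mol. For the 368 pairs counted in this class, which 264 reactions make up, the median size of a barrier's move is 1.0 kcal/mol, that of a gap's move 0.2 kcal/mol; 0.5 kcal/mol or less holds for eight of ten gaps; counted over the 296 pairs whose gap is called in the gas phase: the same order in the conductor-like model of toluene in 289, the other order in none, too close to call in 7; the count holds this pair too. With a further pair of the class in view, the gap in the gas phase stands for the gap in the conductor-like model of toluene, give or take 0.5 kcal/mol in eight cases of ten; the barriers themselves move at least twice as far: 1.0 kcal/mol in the median against 0.2 kcal/mol; these numbers are on the change of medium alone, not on how true the continuum model is. Here the gap moves by 0.7 kcal/mol and so lies beyond the 0.5 kcal/mol that eight of ten keep; and the order stands: the lower barrier is the methoxy member's in the gas phase and in the conductor-like model of toluene.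

How often such an estimate holds was counted on some computed cases of the class; for further cases it may hold less often.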